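Which bonds change in the step below, and how does its barrier stand between two kinds of calculation on one set of geometries?

In `COC[C:4](=[CH2:7])[N-:8][N+:9]#[C:3]c1ccccc1>>COC[C:4]1=[N:8][N:9]=[C:3](c2ccccc2)[CH2:7]1`, a methoxymethyl group sits on C4 and a phenyl group sits on C3. The step drawn here, read from left to right, is a 1,5-electrocyclisation of an N-vinyl nitrile imine.

The reactant `[CH2:7]=[C:4](COC)[N-:8][N+:9]#[C:3]c1ccccc1` is an open chain. C7, a terminal methylene carbon with two hydrogens, is double-bonded to C4; C4 is single-bonded to N8; N8 is single-bonded to N9; and N9 is triple-bonded to C3. Formal charges stand on the two nitrogens, minus on N8 and plus on N9. C4 has three neighbours, namely C7, N8 and the methylene carbon of the methoxymethyl group, and holds no hydrogen. C3 has two neighbours, N9 and a ring carbon of the phenyl group, and holds no hydrogen either. The methoxymethyl group links C4 through its methylene carbon to an ether oxygen that bears a methyl group; no bond of that group changes, and none of the phenyl group.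

C7 and C3 are the two ends of the chain, and one new bond joins them: C3-C7 forms. C4-C7 drops to a single bond. C4-N8 rises to a double bond. C3-N9, triple as drawn in the reactant, is a double bond in the product. N8-N9 is drawn as a single bond on both sides. The product `COC[C:4]1=[N:8][N:9]=[C:3](c2ccccc2)[CH2:7]1` carries no formal charge and holds a new five-membered ring, closed through C3-C7, with a ring methylene at C7, the methoxymethyl group on C4 and the phenyl group on C3.

Both barriers are electronic energies in the gas phase, counted from the reactant at its lowest located minimum, on geometries from B3LYP-D3(BJ)/def2-SVP. -5.0 kcal/mol: by so much this step's barrier moves from B3LYP-D3(BJ)/def2-SVP, 18.4 kcal/mol, to ωB97M-V/def2-TZVP, 13.4 kcal/mol. That move has a median of -3.4 kcal/mol in its class (100 steps computed alike) and runs from -4.6 kcal/mol to -2.9 kcal/mol in eight of ten: this step lies under the lower end of that span. In eight of ten or more of these steps the class's median, added to the barrier at B3LYP-D3(BJ)/def2-SVP, gave the barrier at ωB97M-V/def2-TZVP to within 1.2 kcal/mol: on a next step of the class computed alike allow for that much. For this step the sum did not come within the allowance: 15.0 kcal/mol, 1.6 kcal/mol from its barrier at ωB97M-V/def2-TZVP; without the median added the miss is 5.0 kcal/mol; this step is itself among the 100 steps counted.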